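`c1c(ccc(C)c1)-n1nn[c:7](c1N)[C:6](=[O:3])[NH:2][c:1]1[n:4]nc(s1)CC`

Beside the moving bond sit a carbonyl and an amide hydrogen: C6 carries O3 and reaches the triazole ring through C7, while N2 carries H2 and reaches the thiadiazole ring through C1. The triazole ring holds an amino group on the carbon next to C7 and a methylphenyl group on the ring nitrogen beside that carbon. The thiadiazole ring holds an ethyl group on its far carbon, and C1 is bonded to N4 and to the ring sulfur. Here is the whole molecule: `c1c(ccc(C)c1)-n1nn[c:7](c1N)[C:6](=[O:3])[NH:2][c:1]1[n:4]nc(s1)CC`.

The step is a turn around the bond from carbon to nitrogen of an N-aryl amide. The thiadiazole end and the triazole end swing against each other, and O3 and H2 are the atoms to keep an eye on. The source of both geometries and energies is a neural network potential, OrbMol v2.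

The drawing leaves plenty open. Which group faces O3 at each end of the motion? Does C6-N2 stretch on the way up? Does N2 stay in one plane with its neighbours, or does it fold? Does the thiadiazole ring hold still while the amide turns? Do C6-O3 and C6-C7 respond? How far up is the saddle point, and where does the final form sit?

Start with the sides. C1 and H2 trade places: C1 is on the side of O3 in the first minimum, H2 in the second minimum. The dihedral angle O3-C6-N2-H2 passes from about 180° through 68° at the transition state to about 0°. The torsion angle O3-C6-N2-C1 reads -63° at the saddle point, against about 0° in the first minimum and about -155° in the second minimum. At the transition state C1 and H2 straddle the carbonyl plane and lean toward O3.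

On to the bonds. C6-N2 stands at 1.44 Å at the saddle, against 1.36 Å in the first minimum and 1.38 Å in the second minimum. C6-O3 moves from 1.23 Å in the first minimum to 1.21 Å in the transition state and to 1.23 Å in the second minimum. In the first minimum C6-C7 is 1.45 Å, at the saddle point 1.44 Å, in the second minimum 1.45 Å.

Then the shape around N2. The sum of the three bond angles at N2 is 360° in the first minimum, about 340° at the saddle and 357° in the second minimum. Only one of the two paths over the top was followed. The thiadiazole ring has its own part in this. A turn about C1-N2 comes with the motion. The tilt about C1-N2, counted from flat, reads about 40° at the saddle, against about 0° in the first minimum and about 20° in the second minimum.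

Now the energies. Gas-phase electronic energy is meant, measured from the first minimum. Getting over the top takes a climb of 20.0 kcal/mol to the saddle point. One initial conformer lies behind the barrier. Counted from the start, the final form is 9.8 kcal/mol higher. That leaves 10.2 kcal/mol for the reverse step from the other side. OrbMol v2 stands in for ωB97M-V in def2-TZVPD.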